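`CN(C)[CH2:8][CH:6]=O`

The bonds to be made and broken link H6, H8, C6 and C8 in `CN(C)[CH2:8][CH:6]=O>>CN(C)[CH:8]=[C:6]=O.[H][H]`. A class here gathers steps in which the same bonds change; in this step a hydrogen-hydrogen bond forms, two carbon-hydrogen bonds break and a carbon-carbon single bond becomes a double bond; its fellow members are steps that start from one molecule, from two public data sets, recomputed here. Of a structure only the changing bonds, and which of them have an atom in common, decide on membership; 9 non-hydrogen atoms is the largest member's size. The reactant is (dimethylamino)acetaldehyde, an aldehyde of two carbons with an amine nitrogen on the carbon next to the carbonyl group. C6 is the aldehyde carbon: it carries the doubly bonded oxygen, the hydrogen H6 and a single bond to C8. C8 is a methylene carbon: it carries H8, a second hydrogen that bears no label, and the nitrogen of the dimethylamino group. That nitrogen has three carbon neighbours, C8 and the two methyl carbons. No formal charge is drawn on any atom of the reactant or the products. H6 and H8 stand on neighbouring carbons, and the bond between those two carbons is the one that changes its order. C6-H6 breaks and C8-H8 breaks in the same step, H8-H6 forms, and C8-C6 rises to a double bond. At the saddle point the reacting atoms C8, C6, H6 and H8 form a ring of four atoms. One molecule gives two: dihydrogen and a ketene. In the ketene, C6 bears a double bond to the oxygen and a double bond to C8, and C8 bears the nitrogen and one hydrogen. The two barriers are taken from the minimum at the reactant end of the path; one level serves throughout, B3LYP-D3(BJ)/def2-SVP, for geometries and harmonic frequencies too; free energies are for an ideal gas at 1 atm, 298.15 K; in this class one molecule passes through the saddle point. A free energy of activation holds more than the electronic barrier: the changes in zero-point energy and thermal enthalpy, and the entropy change times minus the temperature. This step's barrier: 78.9 kcal/mol in electronic energy, 73.4 kcal/mol in free energy; the correction is -5.5 kcal/mol. Four in five of 87 counted steps of the class show a correction from -7.8 kcal/mol to -5.6 kcal/mol, median -6.6 kcal/mol; this step's correction lies over that range. For a further step of the class: its electronic barrier less 6.6 kcal/mol, margin 1.2 kcal/mol: enough in at least four of five counted steps. Here: 72.3 kcal/mol with the median correction, 73.4 kcal/mol by the calculation: 1.1 kcal/mol apart, inside the margin; the margin is the longer of that range's two sides from the median, so a step beyond the end nearer the median can still lie inside it.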